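The job in `CC(=O)/[CH:3]=[N+:5](\C)[CH2-:9].C[Se][CH:6]=[CH2:1]>>C[Se][C@H:6]1[CH2:9][N:5](C)[C@H:3](C(C)=O)[CH2:1]1` is to make two new bonds, C3-C1 and C9-C6, and no bond has to break outright. C1-C6, the alkene double bond, drops to a single bond. No hydrogen moves and nothing leaves: every atom of both partners ends up in the product.

Take the ylide `[CH2-:9]/[N+:5](C)=[CH:3]/C(C)=O` as a chain of three atoms, C3, N5 and C9. C3 carries one hydrogen and an acetyl group, and the drawing has it double-bonded to N5. N5 carries a methyl group and the formal plus charge. C9 is a methylene end with the formal minus charge, joined to N5 by a single bond. The other partner, `[CH2:1]=[CH:6][Se]C`, is a vinyl selenide. C1 is its terminal methylene, and C6 carries one hydrogen and a methylselenyl group.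

The two ends of the chain each take one new bond, and N5 in the middle takes none. The two alkene carbons each take one as well. The drawing pairs C3, the carbon with the acetyl group, with the methylene C1, and it pairs C9 with the selenium-bearing C6.

The product `C[Se][C@@H:6]1[CH2:1][C@@H:3](C(C)=O)[N:5](C)[CH2:9]1` is a pyrrolidine, a five-membered ring with one nitrogen. Walking round it gives N5, C3, C1, C6, C9 and back to N5. C1 is the ring methylene between the acetyl-bearing and the selenium-bearing carbons, and C9 is the ring methylene between C6 and N5. In the product N5 has three single bonds and no formal charge, and the drawing shows stereocentres at C3 and C6. The saddle point between these structures has the exo shape, with the acetyl carbonyl group s-cis to the reacting C3-N5 double bond.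

Each number in a solvent rests on single points at the gas-phase geometries, in electronic energy at B3LYP-D3(BJ)/def2-SVP, and is set against the gas phase; the barrier is counted from the complex of the two partners; up to 0.5 kcal/mol counts as about the same. The calculation gives this step a barrier of 5.6 kcal/mol in the gas phase. The conductor-like model raises the barrier by 1.3 kcal/mol in acetonitrile and raises it by 0.6 kcal/mol in toluene. C6 keeps its selenium and C3 keeps its acetyl group from one end of the step to the other. SMD raises the barrier by 0.8 kcal/mol in acetonitrile and raises it by 0.3 kcal/mol in toluene: the second counts as about the same as in the gas phase. Which of the two continuum models is used, the conductor-like one or SMD, moves the barrier by no more than 0.5 kcal/mol for either solvent. The charges are IAO charges. The labelled atoms are C3, N5 and C9 of the ylide and C1 and C6 of the vinyl selenide; at them C3-C1 and C9-C6 are the new bonds and C1-C6 drops to a single bond. The labelled atoms bear 0.17 e less charge, whatever its sign, at the transition state than at the reactant end of the path. Of every 100 steps computed alike whose labelled atoms bear over 0.10 e less charge, signs aside, at the transition state, acetonitrile in the conductor-like model lowers the barrier in 31, leaves it about the same in 36 and raises it in 33: this step is one of the 33 with the higher barrier; in SMD acetonitrile raises this step's barrier.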